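`O=c1o[c:9](C(F)(F)F)[cH:5][cH:6][cH:4]1.FC(F)(F)[C:1]#[CH:7]`

What does exchanging one group on the alkyne do to the barrier of its addition across the ring, and to the transition state of that addition?

The single change is the group on C1: a trifluoromethyl group in the trifluoromethyl member, a methyl group in the methyl member. Everything else stays as it is, including the ring `O=c1[cH:4][cH:6][cH:5][c:9](C(F)(F)F)o1` with its own trifluoromethyl group on C9. The trifluoromethyl member reacts as `O=c1o[c:9](C(F)(F)F)[cH:5][cH:6][cH:4]1.FC(F)(F)[C:1]#[CH:7]>>O=C1O[C@:9]2(C(F)(F)F)[CH:5]=[CH:6][C@H:4]1[C:1](C(F)(F)F)=[CH:7]2`, and the methyl member as `O=c1o[c:9](C(F)(F)F)[cH:5][cH:6][cH:4]1.C[C:1]#[CH:7]>>C[C:1]1=[CH:7][C@:9]2(C(F)(F)F)OC(=O)[C@H:4]1[CH:6]=[CH:5]2`. Reading these two drawings, C4 stands next to the carbonyl carbon and C9 next to the ring oxygen. C1 is joined to C4 and C7 to C9, two new bonds in each reaction, while C1-C7 drops to a double bond. The changed group therefore sits directly on an atom that gains a bond, and C7, which carries only a hydrogen, is its neighbour across the triple bond.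

Three questions are open. How high is the barrier with each group? What happens at the transition state to the bond that ends on C1? And what happens to the bond that ends on C7, one atom further from the group?

The energies come in here: what follows is electronic energy at ωB97M-V/def2-TZVP on geometries from B3LYP-D3(BJ)/def2-SVP in the gas phase wherever nothing else is named, with each barrier counted from the separated molecules. In the calculation, going from the trifluoromethyl member to the methyl member raises the barrier in electronic energy above the separated molecules at ωB97M-V/def2-TZVP//B3LYP-D3(BJ)/def2-SVP in the gas phase by 2.4 kcal/mol, from 19.7 kcal/mol to 22.1 kcal/mol. Beside these stands a second pair of barriers: the barrier in electronic energy above the separated molecules at B3LYP-D3(BJ)/def2-SVP in the gas phase for the trifluoromethyl member, 15.1 kcal/mol, is lower than that for the methyl member, 18.1 kcal/mol.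

Now to each transition state, and to the atom that bears the changed group. The new bond at C1 is C4-C1. How long is it in each member? C4-C1 at the transition state of the trifluoromethyl member, 2.27 Å, is shorter than that bond at the transition state of the methyl member, 2.37 Å. How far has it come? For that question, bond orders are Wiberg bond orders in the IAO basis, at B3LYP-D3(BJ)/def2-SVP. The optimised structures give this comparison: the share of its change in bond order that C4-C1 has made at the transition state of the trifluoromethyl member, 30%, and that at the transition state of the methyl member, 28%, are about the same.

The next bond to ask about is the one at the neighbouring atom, C9-C7. How long is this bond in each member? C9-C7 at the transition state of the methyl member, 2.11 Å, is shorter than that bond at the transition state of the trifluoromethyl member, 2.24 Å. Its progress in bond order reads differently from one member to the other: the share of its change in bond order that C9-C7 has made at the transition state of the trifluoromethyl member, 32%, is smaller than that at the transition state of the methyl member, 39%.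

Each member can also be read by itself, with its two new bonds side by side. C4-C1 at the transition state of the trifluoromethyl member, 2.27 Å, and C9-C7, 2.24 Å, are about the same, and at the transition state of the trifluoromethyl member, C9-C7 and C4-C1 are about equally far along. C4-C1 at the transition state of the methyl member, 2.37 Å, is longer than C9-C7, 2.11 Å. Placed on the path, the transition state is early in both members.

Where does the step end? For the two products, the reaction energy in electronic energy between the separate, relaxed molecules of the two sides at ωB97M-V/def2-TZVP//B3LYP-D3(BJ)/def2-SVP in the gas phase for the methyl member, -41.4 kcal/mol, is higher than that for the trifluoromethyl member, -47.4 kcal/mol.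

How does the C9-C7 distance at the transition state go with the barrier in this pair?

In this pair the lower barrier in electronic energy above the separated molecules at ωB97M-V/def2-TZVP//B3LYP-D3(BJ)/def2-SVP in the gas phase goes with the longer C9-C7 distance at the transition state.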